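The groups at the reacting atoms can be read straight from the drawing: `C[C@:8]1(c2ccccc2F)[CH2:9][C:3](=O)[O:5]1>>C[C:8](c1ccccc1F)=[O:5].O=[C:3]=[CH2:9]`. The step drawn here, read from left to right, is a [2+2] cycloreversion of a beta-lactone to a ketene and a carbonyl compound.

The reactant has a four-membered ring, and this ring holds three carbons and one oxygen. C8 carries a methyl group and a fluorophenyl group whose fluorine stands ortho to the point of attachment, and it bears no hydrogen. It is also drawn as a stereocentre of defined configuration. Its ring neighbour C9 is a methylene carbon with no substituent. C3 bears the carbonyl oxygen outside the ring, and O5 is the ring oxygen, bonded to both C3 and C8. On the product side stand two separate molecules. One is an aryl methyl ketone, in which C8 is the carbonyl carbon and is no longer a stereocentre. The other is ketene, with C9 as its methylene end and C3 as its central carbon, still bearing the oxygen it carried in the ring compound. Two bonds break: C9-C8 and O5-C3. C8-O5 rises to a double bond, and C9-C3 rises to a double bond. No pair of atoms unbonded in the reactant is bonded in the products.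

Reaction energies are differences between the separate, relaxed molecules of the two sides; the comparison is of electronic energies in the gas phase; one set of geometries, optimised at B3LYP-D3(BJ)/def2-SVP, serves both levels. At M06-2X/def2-TZVP this step's reaction energy is 26.9 kcal/mol; at ωB97M-V/def2-TZVP it is 28.8 kcal/mol: the reaction energy shifts by +1.9 kcal/mol. Over 167 counted steps of this class, shifts run from +1.0 kcal/mol to +2.1 kcal/mol in eight cases of ten, with a median of +1.6 kcal/mol; this step is among those counted and lies inside that span. With a further step of this class in hand, add 1.6 kcal/mol to its reaction energy at M06-2X/def2-TZVP to estimate the one at ωB97M-V/def2-TZVP, usually to within 0.6 kcal/mol (how far the span above reaches from its median); it is the shift's spread that the margin measures: how near either level comes to the true value is another matter. This step by the rule: 26.9 kcal/mol plus 1.6 kcal/mol comes to 28.5 kcal/mol; the calculation at ωB97M-V/def2-TZVP has 28.8 kcal/mol, a gap of 0.3 kcal/mol, inside the margin.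

How often such an estimate holds was counted on some computed cases of the class; for further cases it may hold less often.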